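What happens to the bonds of this bridged ketone in the step `N#Cc1cccc([C:6]2=[C:7](Cl)[C@H:1]3CC[C@@H:5]2[C:8]3=[O:2])c1>>N#Cc1cccc([C:6]2=[CH:5]CC[CH:1]=[C:7]2Cl)c1.[C-:8]#[O+:2]`, and how high is its barrier?

C8 carries the carbonyl oxygen O2 and forms a one-carbon bridge between C1 and C5. Next to C5 stands C6, which bears a phenyl ring with a cyano group. Next to C1 stands C7, which bears chlorine. C6 and C7 share the double bond of the reactant, and a saturated two-carbon chain forms the other link between C1 and C5. The drawn change is this: C1-C8 and C5-C8 break, C1-C7 and C6-C5 each rise to a double bond, C7-C6 drops to a single bond, C8-O2 rises to a triple bond, and C8 and O2 leave as carbon monoxide. The step drawn here, read from left to right, is a cheletropic loss of carbon monoxide from a cyclic ketone to a diene.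

The forecaster reasoned that this loss of both bonds would be allowed as a concerted process, and it expected one transition state with no intermediate. The forecaster thought that the aryl group on C6 and the chlorine on C7 would extend conjugation in the forming diene. It expected them to lower the barrier slightly. The forecaster argued that the two breaking bonds should differ. It reasoned that loosening C5-C8 would build a double bond between C5 and C6 in conjugation with the cyanophenyl ring. It thought that loosening C1-C8 would place the developing double bond next to chlorine only. It expected C5-C8 to change before C1-C8. The forecaster reasoned that a strongly exothermic reaction should have an early transition state.

Now the path itself. The level is B3LYP-D3(BJ)/def2-SVP in the gas phase and the energies are given in electronic energy, unless something else is named; a barrier is counted from the minimum at the reactant end of the path. Bond orders are Wiberg bond orders in the IAO basis and charges are IAO charges. The bonds to watch are C1-C8 and C5-C8. 1% into the stretch of the path in which the bonds change, the electronic energy at B3LYP-D3(BJ)/def2-SVP in the gas phase stands at 9.6 kcal/mol above the minimum at the reactant end of the path; C1-C8 is 1.65 Å long (bond order 0.84), C5-C8 is 1.58 Å long (0.88). Where does the transition state lie? The transition state comes at 50% of the stretch of the path in which the bonds change. The blind forecast that the transition state would be early does not hold: judged by how far the bond changes have come, the transition state is central. Back to C1-C8 and C5-C8 at that point. 50% into the stretch of the path in which the bonds change, the electronic energy at B3LYP-D3(BJ)/def2-SVP in the gas phase stands at 35.4 kcal/mol above the minimum at the reactant end of the path; C1-C8 is 2.16 Å long (bond order 0.36), C5-C8 is 2.05 Å long (0.42). The point at 50% of that stretch is not the path's end: its energy stands 25.7 kcal/mol above the minimum at the product end of the path. The step has a 9.7 kcal/mol reaction energy in electronic energy between the minima at the two ends of the path at B3LYP-D3(BJ)/def2-SVP in the gas phase. The forecaster's guess of a strongly exothermic reaction does not hold at this level: between these minima the step runs uphill.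

How high is the climb? The path carries a barrier of 35.4 kcal/mol in electronic energy above the minimum at the reactant end of the path at B3LYP-D3(BJ)/def2-SVP in the gas phase. Beside it stands a barrier of 37.9 kcal/mol in electronic energy above the minimum at the reactant end of the path at ωB97M-V/def2-TZVP//B3LYP-D3(BJ)/def2-SVP in the gas phase. The blind forecast of 18.0 kcal/mol for the barrier in electronic energy above the minimum at the reactant end of the path at B3LYP-D3(BJ)/def2-SVP in the gas phase lies 17.4 kcal/mol under the calculated value.

Do C1-C8 and C5-C8 change one after the other? C1-C8 reaches half of its change at 42% of the stretch of the path in which the bonds change, and C5-C8 reaches half of its change at 47% of that stretch. The blind forecast that C5-C8 would change before C1-C8 along the path has the numbers leaning against it: they put C1-C8 ahead, though not by enough on every measure for a firm call. Now the shape of the path. The forecast that the path would run in one stage holds: along the path the bonds change in one stage.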